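`C1COC(/[CH:5]=[CH:7]\[CH2:2][N:1]=[N+:4]=[N-:6])O1`

Find the bond to be made, N6-C5, and the bond to be broken, N1-C2, in this reaction: `C1COC(/[CH:5]=[CH:7]\[CH2:2][N:1]=[N+:4]=[N-:6])O1>>C1COC([C@@H:5]([N:6]=[N+:4]=[N-:1])[CH:7]=[CH2:2])O1`. As drawn, from left to right, this step is a [3,3]-sigmatropic shift of an allylic azide (Winstein rearrangement).

What do you have on the left? An open chain of three carbons, C2, C7 and C5, with a double bond between C7 and C5, drawn cis. The azide group is joined through N1 to the methylene carbon C2. At the other end of the chain, C5 carries a five-membered ring with two oxygen atoms, attached through the ring carbon between those oxygens.

And on the right? You have an isomer, again an azide, but now the group is joined through N6 to C5, and C2 is a terminal methylene carbon.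

Which nitrogen is which? In the reactant, N6 is the outer atom of the azide and bears the formal negative charge. In the product, that outer place and that charge belong to N1.

What happens in the carbon chain? C7-C5 drops to a single bond, and C2-C7 rises to a double bond.

And what has become of C5? On the left, you see a doubly bonded carbon with one hydrogen. On the right, you see a saturated carbon with four different substituents, a stereocentre, drawn as one configuration.

Both reaction energies are differences between the reactant and the product, each at its lowest located minimum, product side less reactant side; the geometries, the harmonic frequencies and the energies all come from one level, B3LYP-D3(BJ)/def2-SVP in the gas phase; in this class one molecule becomes another. For this step the calculation gives a reaction energy of -0.4 kcal/mol in electronic energy and of -0.8 kcal/mol with zero-point energy: its correction is -0.4 kcal/mol. The correction is a change in zero-point energy, the energy that every vibration keeps even at absolute zero: as many molecules leave as entered, and what changes is how stiff the vibrations are. Whatever the class, over 14,077 computed steps in which one molecule becomes another, the largest with 26 non-hydrogen atoms, the middle one of the corrections is 0.0 kcal/mol; four in five stay between -0.9 kcal/mol and +1.8 kcal/mol; for a step whose class is not counted, that gives: the electronic reaction energy as it stands, margin 1.8 kcal/mol. Among 108 counted steps of this class the median correction is -0.5 kcal/mol; -0.9 kcal/mol to -0.3 kcal/mol holds four in five; the step told here stands inside that range. The finer rule puts the reaction energy with zero-point energy of a further step of the class at its electronic reaction energy less 0.5 kcal/mol, margin 0.4 kcal/mol, that range's farthest reach from its median; a margin here is on the correction alone, not on the reaction energy's own accuracy. Worked on this step, the rule by the count of molecules keeps -0.4 kcal/mol; computed: -0.8 kcal/mol; 0.4 kcal/mol apart, inside the count's margin of 1.8 kcal/mol. The class's rule, worked likewise: -0.4 kcal/mol less 0.5 kcal/mol gives -0.9 kcal/mol, 0.1 kcal/mol from the computed -0.8 kcal/mol, inside the class's margin of 0.4 kcal/mol; on this step the class's rule is the closer of the two.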